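On `N#C[C:6]1=[C:3](C2CCC2)[C@@H:5]2O[C@H:2]1[CH:8]=[CH:9]2>>N#C[c:6]1[c:3](C2CCC2)[cH:5]o[cH:2]1.[CH:9]#[CH:8]` the forecaster reasoned that the bicycle with its oxygen bridge would leave a furan behind. As drawn, from left to right, this step is a retro-Diels-Alder loss of an alkyne from a 7-oxanorbornadiene to a furan.

I read the same drawing atom by atom. C2 and C5 are the bridgeheads, and the oxygen joins them. C2 carries C8. C5 carries C9. C8 and C9 share a double bond and bear only hydrogens. C2 also carries C6, and C5 also carries C3. C3 and C6 share the other double bond. The cyano group stands on C6. The cyclobutyl group stands on C3. Two bonds break: C5-C9 and C2-C8. C8 and C9 leave as the alkyne `C#C`. C2 and C5 each keep their hydrogen. The other product is `N#Cc1cocc1C1CCC1`, with a five-membered ring. I fix that skeleton before I ask anything else.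

Three questions stand open for me: how high, how long, and where on the path. I take them in that order, and I begin with what the forecaster thought.

The forecaster reasoned that adding the alkyne back to a furan would be a poor cycloaddition, and that this would bear on the forward barrier. It thought the cyano group would help mildly by staying conjugated in the furan. It thought the cyclobutyl group would do little. The forecaster concluded with a single figure for the barrier.

The forecaster expected both breaking bonds to be stretched well beyond a single bond and still short of severed. It reasoned, probably mistakenly, that the cyano group on C6 should stabilize incipient charge or radical character at its neighbour C2 slightly better than the cyclobutyl group would at C5; in fact the C3-C6 double bond would conjugate the cyano group with a charge or radical at C5, not at C2. So the forecaster expected C2-C8 to be marginally longer than C5-C9. The forecaster pictured the new ring as only partly formed at the transition state. It expected the transition state to be central, in the middle of the path.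

Now I need an energy. The setting, unless another is named: electronic energy, ωB97M-V/def2-TZVP//B3LYP-D3(BJ)/def2-SVP, the gas phase, with a barrier measured from the minimum at the reactant end of the path. How high is the climb? The calculation gives a barrier of 42.7 kcal/mol in electronic energy above the minimum at the reactant end of the path at ωB97M-V/def2-TZVP//B3LYP-D3(BJ)/def2-SVP in the gas phase. The blind forecast of 32.0 kcal/mol for the barrier in electronic energy above the minimum at the reactant end of the path at ωB97M-V/def2-TZVP//B3LYP-D3(BJ)/def2-SVP in the gas phase proved 10.7 kcal/mol too low.

I turn to the balance of the whole step. Next comes a reaction energy that comes to 14.2 kcal/mol in electronic energy between the minima at the two ends of the path at ωB97M-V/def2-TZVP//B3LYP-D3(BJ)/def2-SVP in the gas phase.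

Now the geometry. I start from the intact bicycle, with a C5-C9 distance of 1.55 Å at the reactant end of the path and a C2-C8 distance of 1.55 Å. I move on to the stretched bonds. The optimised structure has a C5-C9 distance of 2.22 Å at the transition state. The forecast of 2.18 Å for C5-C9 proved 0.04 Å too short, which counts as a hit. The second breaking bond stands at a C2-C8 distance of 2.10 Å. The forecast of 2.22 Å for C2-C8 proved 0.12 Å too long, which counts as a hit. But the forecast that C2-C8 would be the longer of the two does not hold: C5-C9 is longer.

I want a second measure of these bonds. Bond orders are Wiberg bond orders in the IAO basis and charges are IAO charges, at B3LYP-D3(BJ)/def2-SVP. The two breaking bonds show a bond order of 0.36 for C5-C9 at the transition state and a bond order of 0.42 for C2-C8. The ring bonds C5-C3 and C6-C2 show a bond order of 1.31 for C5-C3 and a bond order of 1.23 for C6-C2. Inside the same ring I find a bond order of 1.40 for C3-C6. The departing pair of carbons has a bond order of 2.49 for C8-C9.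

I check those two departing carbons for charge as well. For C8 I set side by side a charge of -0.15 e on C8 at the reactant end of the path and a charge of -0.21 e on C8 at the transition state. For C9 I set side by side a charge of -0.16 e on C9 at the reactant end of the path and a charge of -0.21 e on C9 at the transition state.

How far have the breaking bonds come? C5-C9 has made 63% of its change in bond order, and C2-C8 has made 57% of its change in bond order. On average the two breaking bonds stand at 60% of their change in bond order. The pair carries a synchronicity of 0.95 at the transition state. Along the path the bonds change in one stage.

One question remains for me: the place of this saddle point on the path. The blind forecast that the transition state would be central does not hold: the transition state is late.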